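`CC(C)O[C:4](=[O:8])[CH:6]=[C:1]=[O:3].FC(F)(F)[C:9]#[CH:7]>>CC(C)O[c:4]1[o:8][c:9](C(F)(F)F)[cH:7][c:1](=[O:3])[cH:6]1`

`C[C:4](=[O:8])[CH:6]=[C:1]=[O:3].FC(F)(F)[C:9]#[CH:7]>>C[c:4]1[o:8][c:9](C(F)(F)F)[cH:7][c:1](=[O:3])[cH:6]1`

The two reactions drawn here belong to one class: read from left to right, each is a [4+2] cycloaddition of an alpha-oxoketene with an alkyne to a 4H-pyran-4-one.

The single change between the two structures is the group on C4: the isopropoxy member carries an isopropoxy group there, attached through its oxygen, and the methyl member carries a methyl group. In both members the oxoketene is an open chain. O8 is double-bonded to C4, C4 is singly bonded to C6, C6 bears a hydrogen and is double-bonded to C1, and C1 is double-bonded to O3. The partner in both is the same terminal alkyne, with a triple bond C9-C7; C7 bears a hydrogen and C9 a trifluoromethyl group.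

Two bonds form, O8-C9 and C1-C7, and none breaks as drawn. The new bonds join the two ends of the unit O8, C4, C6, C1 to the two alkyne carbons. Within that unit, O8-C4 drops to a single bond, C4-C6 rises to a double bond and C6-C1 drops to a single bond. C9-C7 goes from a triple to a double bond. C4 takes part in neither new bond, but it is bonded directly to O8, one end of O8-C9, so the varied group sits next to a reacting atom.

Each product contains a six-membered ring with one ring oxygen and one ring carbonyl group. O3 stands outside the ring on C1. The ring oxygen O8 lies between C4, which keeps the varied group, and C9, which keeps the trifluoromethyl group.

Both kinds of energy are computed on one set of geometries, optimised at B3LYP-D3(BJ)/def2-SVP, with the harmonic frequencies from there; the level B3LYP-D3(BJ)/def2-SVP and the gas phase apply to every barrier here; the zero of both barriers is the separated molecules; at 1.0 kcal/mol or less a gap counts as too close to call; zero-point-corrected means that the zero-point energy of the harmonic vibrations is added to the electronic energy.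

The isopropoxy member comes to a barrier of 16.7 kcal/mol in electronic energy, the methyl member to one of 14.7 kcal/mol, a gap of 2.0 kcal/mol with the methyl member as the lower.

In the zero-point-corrected energy the calculation gives 17.3 kcal/mol for the isopropoxy member and 15.6 kcal/mol for the methyl member; between the two lies a gap of 1.7 kcal/mol, the methyl member being the lower.

The isopropoxy member's barrier moves by +0.6 kcal/mol from electronic energy to the zero-point-corrected energy, the methyl member's by +0.9 kcal/mol; the methyl member's barrier less the isopropoxy member's makes a gap of -2.0 kcal/mol before the change and of -1.7 kcal/mol after, a move of 0.3 kcal/mol.

With 299 pairs of 216 reactions of this class counted, the median size of a barrier's move is 1.0 kcal/mol, that of a gap's move 0.1 kcal/mol; 0.2 kcal/mol or less is the move of eight gaps in ten; among the 196 pairs with a called gap in electronic energy the order is the same in the zero-point-corrected energy for 194, the other way round for none and too close to call for 2; this pair is among those counted.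

Should a further pair of this class come up, take the gap in electronic energy as the estimate of the gap in the zero-point-corrected energy, usually to within 0.2 kcal/mol; a single barrier is another matter: its median move, 1.0 kcal/mol, is at least twice the gap's, 0.1 kcal/mol; these numbers are on the change of the kind of energy alone, not on how true the harmonic treatment is.

For this pair the gap's move is 0.3 kcal/mol: beyond the 0.2 kcal/mol that covers eight cases of ten; the methyl member has the lower barrier in electronic energy and in the zero-point-corrected energy alike: the order holds.

How often such an estimate holds was counted on some computed cases of the class; for further cases it may hold less often.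

On the same geometries the more reliable ωB97M-V/def2-TZVP gives electronic barriers of 25.0 kcal/mol for the isopropoxy member and 22.7 kcal/mol for the methyl member.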